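The bonds to be made and broken can be read from `COC(=O)[C:5]1=[C:1](c2ccc(C#N)cc2)[CH2:2][C:4](=[O:7])[CH2:9]1>>COC(=O)[C:5]([C:1](c1ccc(C#N)cc1)=[CH2:2])=[CH2:9].[C-:4]#[O+:7]`: C2-C4 and C9-C4 are the bonds that break, and C2-C1 and C5-C9 are the new double bonds.

The step drawn here, read from left to right, is a cheletropic loss of carbon monoxide from a cyclic ketone to a diene.

The reactant is a five-membered ring of C5, C1, C2, C4 and C9, with a double bond between C5 and C1 and a ketone at C4, whose oxygen is O7. The carbonyl carbon C4 stands between the two methylene carbons C2 and C9, and each bond that breaks has C4 at one end and one of these methylene carbons at the other. C1 bears a phenyl ring with a cyano group para to the point of attachment, and C5 bears a methyl ester through the ester's carbonyl carbon. The two sides of the ring differ as drawn: C2 is bonded to the aryl-bearing C1, and C9 to the ester-bearing C5. One product is carbon monoxide, made up of C4 and O7. Its C4-O7 bond, double in the ketone, is drawn triple, with a negative formal charge on C4 and a positive formal charge on O7. The other product is an open chain of four carbons, a diene with C2 and C9 as its terminal methylene carbons and C1 and C5 as its inner carbons. C1-C5 drops to a single bond.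

Every barrier here is an electronic energy at B3LYP-D3(BJ)/def2-SVP; a barrier is counted from the reactant at its lowest located minimum; the geometries are those optimised in the gas phase, and a solvent model enters by single-point energies on them. For this step a barrier of 54.9 kcal/mol in the gas phase stands beside one of 56.3 kcal/mol in a conductor-like polarizable continuum model of toluene; the shift with the change of medium is +1.4 kcal/mol. Taking the 453 counted steps of the class together, the shifts centre on a median of +1.1 kcal/mol, with eight of ten inside +0.6 kcal/mol to +1.4 kcal/mol; this step is one of the counted; it lies at the upper edge of that span. For a further step that belongs to this class, to get the barrier in the conductor-like model of toluene, add 1.1 kcal/mol to the one in the gas phase; the margin on that is 0.5 kcal/mol, the farthest that the span runs from its median; the margin is on the shift alone, not on how true the continuum model is. Carried out on this step, the rule gives 54.9 kcal/mol plus 1.1 kcal/mol, that is 56.0 kcal/mol, while the conductor-like model of toluene gives 56.3 kcal/mol, a distance of 0.3 kcal/mol, inside the margin; the barrier in the gas phase, left as it is, lies 1.4 kcal/mol from the value computed in the conductor-like model of toluene.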